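The forecaster's first thought on seeing `C=C[N:9]=[N+:3]=[N-:6].c1coc([C:1]#[CH:5])n1>>C=C[n:9]1[n:3][n:6][c:1](-c2ncco2)[cH:5]1` was of two linear reactants bending to meet. The step drawn here, read from left to right, is a 1,3-dipolar cycloaddition of an azide to an alkyne. Partner A is `C=C[N:9]=[N+:3]=[N-:6]`, which bears N3, N6 and N9, and partner B is `[CH:5]#[C:1]c1ncco1`, which bears C1 and C5. N9 carries the vinyl group. C1 carries the oxazole ring, and C5 is the terminal carbon of the alkyne, with its hydrogen. N9-C5 and N6-C1 are the two bonds that form, closing a five-membered ring of three nitrogens and two carbons.

The forecaster reasoned that the barrier would be governed mainly by the energy needed to distort the two reactants into the bent geometry of the transition state. It thought that the oxazole ring should lower the empty orbital of the alkyne somewhat and accelerate the step a little. It reasoned that the vinyl group would conjugate with the azide and slightly stabilize the dipole. The forecaster concluded that the barrier should lie somewhat below that of a plain aliphatic pairing.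

The two new bonds were expected to differ. The forecaster mistook N6 for the more nucleophilic end, which in an azide is the substituted nitrogen, here N9, and argued that C1 could stabilize developing negative charge through its ring. It concluded that N6-C1 should be the shorter of the two forming bonds. It expected N9-C5 to stay longer, with the substituted N9 taken on that mistaken premise to be the less reactive nitrogen and with C5 a terminus that would develop partial positive character. Finally, the forecaster reasoned that a strongly exothermic step should have an early transition state.

The forecast ends there, and the calculation takes over. Unless something else is named, barriers are counted from the separated molecules and given in electronic energy, in the gas phase, at ωB97M-V/def2-TZVP//B3LYP-D3(BJ)/def2-SVP. Height comes first among the computed quantities, and it can be taken apart into its contributions. The price of bending the partners and the return from their contact meet in one balance: the 16.2 kcal/mol of electronic energy to distort partner A, the 9.0 kcal/mol of electronic energy to distort partner B and the electronic interaction energy of -10.8 kcal/mol between them add up to the barrier of 14.4 kcal/mol in electronic energy above the separated molecules at B3LYP-D3(BJ)/def2-SVP in the gas phase. Between the two partners, the electronic distortion energy of partner B at B3LYP-D3(BJ)/def2-SVP in the gas phase, 9.0 kcal/mol, is smaller than that of partner A, 16.2 kcal/mol. The figure that serves as reference is a barrier that comes to 20.0 kcal/mol in electronic energy above the separated molecules at ωB97M-V/def2-TZVP//B3LYP-D3(BJ)/def2-SVP in the gas phase. The blind forecast of 17.5 kcal/mol for the barrier in electronic energy above the separated molecules at ωB97M-V/def2-TZVP//B3LYP-D3(BJ)/def2-SVP in the gas phase was 2.5 kcal/mol too low. The full step, from one side of the equation to the other, comes with a -76.0 kcal/mol reaction energy in electronic energy between the separate, relaxed molecules of the two sides at ωB97M-V/def2-TZVP//B3LYP-D3(BJ)/def2-SVP in the gas phase.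

The geometry of the saddle point is the next question. The optimised structure has N9-C5 at 2.16 Å at the transition state. The forecast of 2.35 Å for N9-C5 was 0.19 Å too long. The other forming bond stands as N6-C1 at 2.25 Å. The forecast of 2.22 Å for N6-C1 was 0.03 Å too short, which counts as a hit. But the guess that N6-C1 would be the shorter forming bond did not hold. For scale, the finished ring has N9-C5 at 1.36 Å at the product end of the path and N6-C1 at 1.37 Å.

Lengths alone leave open how far the bonding has gone, and for that the electronic structure is needed. Bond orders are Wiberg bond orders in the IAO basis and charges are IAO charges, at B3LYP-D3(BJ)/def2-SVP. The transition state carries N9-C5 with a bond order of 0.28 at the transition state and N6-C1 with a bond order of 0.26. Within the two partners the same structure has N9-N3 with a bond order of 1.42, N3-N6 with a bond order of 2.17 and C5-C1 with a bond order of 2.47. The path has a single stage. Along the path N9-C5 and N6-C1 change together. In terms of progress, N9-C5 stands at 23% of its change in bond order at the transition state, and N6-C1 stands at 20% of its change in bond order. On average the two forming bonds stand at 21% of their change in bond order. As to the place of the saddle point on the path, the blind forecast that the transition state would be early holds: the transition state is early.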